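What does "the barrier" of the step `C/[N+:6]([O-:2])=[CH:9]/c1cccs1.N#CC[CH:7]=[CH2:5]>>C[N:6]1[O:2][C@@H:7](CC#N)[CH2:5][C@@H:9]1c1cccs1` come to, and how does its value depend on the way it is counted?

The methyl group stands on N6, which also carries the formal positive charge, and O2 carries the formal negative charge. The thiophene ring stands on C9, next to N6. On the other partner, C7 bears the cyanomethyl group and C5 is a methylene end. Two bonds must form, C9-C5 and O2-C7, and a five-membered ring closes. C9-N6 drops to a single bond, and C5-C7 drops to a single bond. As drawn, from left to right, this step is a 1,3-dipolar cycloaddition of a nitrone to an alkene. The saddle point in question is endo, with the cyanomethyl group as the reference group, and its reacting atoms form a ring of five atoms.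

How high is this saddle point, and in which kind of energy, from which zero, at which level and in which medium? Unless something else is named, barriers are counted from the complex of the two partners and given in electronic energy, in the gas phase, at ωB97M-V/def2-TZVP//B3LYP-D3(BJ)/def2-SVP. The calculation gives a barrier of 25.0 kcal/mol in electronic energy above the complex of the two partners at ωB97M-V/def2-TZVP//B3LYP-D3(BJ)/def2-SVP in the gas phase.

The kinds of energy come next, starting from that bare electronic energy. The zero-point term is the opening correction, and with it the step has a barrier of 25.6 kcal/mol in electronic energy with zero-point energy above the complex of the two partners at ωB97M-V/def2-TZVP//B3LYP-D3(BJ)/def2-SVP in the gas phase. Going from electronic energy to electronic energy with zero-point energy at B3LYP-D3(BJ)/def2-SVP in the gas phase moves the barrier, counted from the complex of the two partners, by 0.6 kcal/mol: the two values count as about the same.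

The enthalpy of activation is the difference in enthalpy between the saddle point and the starting minimum. The step has a barrier of 24.4 kcal/mol in enthalpy above the complex of the two partners at ωB97M-V/def2-TZVP//B3LYP-D3(BJ)/def2-SVP in the gas phase. Going from electronic energy to enthalpy at B3LYP-D3(BJ)/def2-SVP in the gas phase moves the barrier, counted from the complex of the two partners, by 0.6 kcal/mol: the two values count as about the same.

What happens on the way to free energy? The harmonic treatment yields a barrier of 27.7 kcal/mol in free energy (harmonic, 1 atm) above the complex of the two partners at ωB97M-V/def2-TZVP//B3LYP-D3(BJ)/def2-SVP in the gas phase. Going from electronic energy to free energy (harmonic, 1 atm) at B3LYP-D3(BJ)/def2-SVP in the gas phase raises the barrier, counted from the complex of the two partners, by 2.7 kcal/mol. The treatment of the low modes gives a barrier of 27.1 kcal/mol in free energy (low modes after Grimme, 1 atm) above the complex of the two partners at ωB97M-V/def2-TZVP//B3LYP-D3(BJ)/def2-SVP in the gas phase. Going from electronic energy to free energy (low modes after Grimme, 1 atm) at B3LYP-D3(BJ)/def2-SVP in the gas phase raises the barrier, counted from the complex of the two partners, by 2.1 kcal/mol. The standard state is the remaining choice, and the harmonic treatment now yields a barrier of 27.7 kcal/mol in free energy (harmonic, 1 M) above the complex of the two partners at ωB97M-V/def2-TZVP//B3LYP-D3(BJ)/def2-SVP in the gas phase. The low-mode treatment gives a barrier of 27.1 kcal/mol in free energy (low modes after Grimme, 1 M) above the complex of the two partners at ωB97M-V/def2-TZVP//B3LYP-D3(BJ)/def2-SVP in the gas phase.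

What does a change of level do, with the structures held fixed? On the geometries optimised at B3LYP-D3(BJ)/def2-SVP, the saddle point's and those of the minima on both sides, the barrier in electronic energy above the complex of the two partners in the gas phase comes to 23.5 kcal/mol at B3LYP-D3(BJ)/def2-SVP, 26.7 kcal/mol at B3LYP-D3(BJ)/def2-TZVP, 24.9 kcal/mol at M06-2X/6-311+G(d,p) and 25.0 kcal/mol at ωB97M-V/def2-TZVP. Two of these levels can be set beside the level of the geometry. Set against B3LYP-D3(BJ)/def2-SVP, B3LYP-D3(BJ)/def2-TZVP//B3LYP-D3(BJ)/def2-SVP raises the barrier, counted from the complex of the two partners, by 3.2 kcal/mol; both barriers are in electronic energy in the gas phase. For the second of them, set against B3LYP-D3(BJ)/def2-SVP, M06-2X/6-311+G(d,p)//B3LYP-D3(BJ)/def2-SVP raises the barrier, counted from the complex of the two partners, by 1.4 kcal/mol; both barriers are in electronic energy in the gas phase.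

The medium comes last. The barrier, counted from the complex of the two partners, moves by 0.6 kcal/mol on the way from the gas phase into a conductor-like polarizable continuum model of toluene, at B3LYP-D3(BJ)/def2-SVP, in electronic energy: the two values count as about the same. With a second model of the same solvent, the barrier, counted from the complex of the two partners, moves by 0.6 kcal/mol on the way from the gas phase into the SMD (solvation model based on density) continuum model of toluene, at B3LYP-D3(BJ)/def2-SVP, in electronic energy: the two values count as about the same. For a second solvent, the barrier, counted from the complex of the two partners, moves by 0.9 kcal/mol on the way from the gas phase into the SMD (solvation model based on density) continuum model of acetonitrile, at B3LYP-D3(BJ)/def2-SVP, in electronic energy: the two values count as about the same.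

Where does the step lead? The path has a reaction energy that comes to -10.4 kcal/mol in electronic energy between the minima at the two ends of the path at B3LYP-D3(BJ)/def2-SVP in the gas phase. It also has a reaction energy that comes to -19.6 kcal/mol in electronic energy between the minima at the two ends of the path at ωB97M-V/def2-TZVP//B3LYP-D3(BJ)/def2-SVP in the gas phase.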